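A: The drawing is `C[C:8](C)=[N+:3](c1cccc(F)c1)[BH3-:1]>>C[CH:8](C)[N:3](c1cccc(F)c1)[BH2:1]`. The forecaster thought at once that H1 would swing across from B1 to C8.

B: Read the structures for me. What is joined to what on the left of the arrow?

A: B1 carries three hydrogens, H1 among them, and is bonded to N3. N3 bears the formal plus charge and B1 the formal minus charge. N3 also holds a phenyl ring with a fluorine meta to the nitrogen, and it is double bonded to C8, which bears two methyl groups.

B: And on the right?

A: C8 holds the former H1 and B1 keeps two hydrogens. H1-C8 forms, B1-H1 breaks, and C8-N3 drops to a single bond.

B: What do we call the step, and what exactly is treated?

A: The step drawn here, read from left to right, is a hydride shift from boron to carbon in the Lewis adduct of a borane and an imine. The step starts from the Lewis adduct of the borane and the imine, and the B-N bond stays; this calculation treats that adduct alone, in the gas phase.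

B: What drove the forecast?

A: The forecaster reasoned that a weak boron-hydrogen bond on an anionic boron would be traded for a strong carbon-hydrogen bond. It thought the positive charge on nitrogen should disappear and that lone-pair donation from nitrogen to boron should grow. The forecaster concluded that so strong a pull should give an early transition state.

B: What should that do to the two bonds at the saddle point?

A: B1-H1 should be stretched only slightly, and H1-C8 should still be long.

B: And the height of the barrier?

A: The forecaster reasoned that a hydrogen crossing inside a tight ring would cost energy. It argued that the pull and the short distance from boron to carbon should offset part of that cost. The forecaster thought the two methyl groups on C8 would slightly raise the barrier. It reasoned that the aryl group on N3 would withdraw electron density and ease the transfer. The forecaster concluded with one figure for the barrier and one for each of the two distances.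

B: Now the calculation. Where do the energies stand?

A: For the energies, unless something else is named, an energy here is an electronic energy at ωB97M-V/def2-TZVP on geometries from B3LYP-D3(BJ)/def2-SVP in the gas phase, and a barrier is counted from the minimum at the reactant end of the path. The calculation sets the balance of the whole step at a -24.5 kcal/mol reaction energy in electronic energy between the minima at the two ends of the path at ωB97M-V/def2-TZVP//B3LYP-D3(BJ)/def2-SVP in the gas phase.

B: The step is treated in the gas phase. What does a continuum medium do to the barrier?

A: In the calculation, going from the gas phase to the SMD (solvation model based on density) continuum model of toluene at B3LYP-D3(BJ)/def2-SVP, in electronic energy, raises the barrier, counted from the reactant at its lowest located minimum, by 2.1 kcal/mol. With the polar medium, going from the gas phase to the SMD (solvation model based on density) continuum model of acetonitrile at B3LYP-D3(BJ)/def2-SVP, in electronic energy, raises the barrier, counted from the reactant at its lowest located minimum, by 3.8 kcal/mol.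

B: And the gas-phase barrier itself, across the methods?

A: Keeping the structures of the saddle point and of the minima on both sides as B3LYP-D3(BJ)/def2-SVP gave them, the barrier in electronic energy above the minimum at the reactant end of the path in the gas phase is 25.2 kcal/mol at B3LYP-D3(BJ)/def2-SVP, 25.6 kcal/mol at B3LYP/6-31G(d), 25.1 kcal/mol at M06-2X/6-31G(d), 23.7 kcal/mol at PBE0-D3(BJ)/def2-TZVP and 25.3 kcal/mol at ωB97M-V/def2-TZVP. The blind forecast of 18.0 kcal/mol for the barrier in electronic energy above the minimum at the reactant end of the path at ωB97M-V/def2-TZVP//B3LYP-D3(BJ)/def2-SVP in the gas phase came out 7.3 kcal/mol too low.

B: On to the geometry. What happens to the bond on boron?

A: The optimised structures show B1-H1 at 1.23 Å at the reactant end of the path and B1-H1 at 1.25 Å at the transition state. The forecast of 1.33 Å for B1-H1 came out 0.08 Å too long, which counts as a hit.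

B: And the bond on carbon?

A: The computed path has H1-C8 at 1.10 Å at the product end of the path and H1-C8 at 1.98 Å at the transition state. For this distance, the forecast of 1.50 Å for H1-C8 came out 0.48 Å too short.

B: Where does the charge sit along the way?

A: Bond orders are Wiberg bond orders in the IAO basis and charges are IAO charges, at B3LYP-D3(BJ)/def2-SVP. Boron carries -0.37 e on B1 at the reactant end of the path and -0.28 e on B1 at the transition state. The carbon shows 0.23 e on C8 at the reactant end of the path and 0.31 e on C8 at the transition state. The migrating hydrogen has -0.03 e on H1 at the reactant end of the path and 0.00 e on H1 at the transition state.

B: How far have the bonds come at the saddle point?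

A: The computed structure has an H1-C8 bond order of 0.09 and a B1-H1 bond order of 0.81. Around the nitrogen stand a C8-N3 bond order of 1.37 and a B1-N3 bond order of 0.70. Along the path the bonds change in one stage.

B: Put that on a scale from one end of the path to the other.

A: H1-C8 stands at 8% of its change in bond order at the transition state. B1-H1 stands at 15% of its change in bond order. The two forming and breaking bonds have made 11% of their change in bond order on average. The blind forecast that the transition state would be early holds: this is an early transition state.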